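Picture the forecaster in front of two drawings, `C=CC#CN` and `C=C=C[C-]=[NH2+]`, with nothing else to go on. The forecaster thought at once of a hydrogen shift between two neighbouring carbons. Let us look at the drawings ourselves before we hear the rest of that reasoning.

Here is the labelled reaction: `C=[CH:6][C:8]#[C:7][NH2:1]>>C=[C:6]=[CH:8][C-:7]=[NH2+:1]`. What can you read off it? In the reactant H6 sits on C6, and C6 is bonded to C8. In the product the former H6 sits on C8. So C6-H6 breaks and C8-H6 forms. C6, C8 and H6 are the three reacting atoms, and at the saddle point they make a ring of three. In the reactant C7-C8 is drawn as a triple bond; in the product it is drawn as a single bond. C6-C8, single in the reactant, rises to a double bond, and N1-C7 does too. The product drawing puts a negative formal charge on C7 and a positive one on N1.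

Now back to the forecaster. How high did it think the barrier would be? The forecaster reasoned that the reactant should be comfortably stabilised by its conjugated chain. It thought that the product would give up a good deal of bonding, even with help from the nitrogen lone pair. The forecaster argued that a hydrogen bridging two closely spaced carbons would be an awkward arrangement, so it expected a high barrier.

And where did it put the saddle point? The forecaster reasoned that a product lying high above the reactant should give a late transition state. It expected the old bond to H6 to be stretched past its middle stage, and it expected the new bond to H6 to be close to made but still somewhat long. The hydrogen would then sit nearer to C8 than to C6.

That is the forecast. Now you want the geometry of the three-membered ring. The calculation gives lengths of 1.27 Å for C8-H6 and 1.39 Å for C6-H6 at the transition state. For anything beyond distances you need a convention: the bond orders are of Wiberg's kind, in the IAO basis and the charges are IAO charges, at B3LYP-D3(BJ)/def2-SVP on the data set's geometries. With that in hand, the calculation gives C8-H6 with a bond order of 0.46 at the transition state and C6-H6 with a bond order of 0.39. On how far each has come: C8-H6 has made 52% of its change in bond order, and C6-H6 has made 58% of its change in bond order. The chain around the ring has C6-C8 with a bond order of 1.55, C7-C8 with a bond order of 1.61 and N1-C7 with a bond order of 1.46. The calculation also gives a synchronicity of 0.94 at the transition state.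

Next you need energies, and again a convention comes in front of them: what follows is electronic energy at B3LYP-D3/TZVP in the gas phase wherever nothing else is named, with each barrier counted from the reactant as the data set optimised it on its own. The energies are the RGD1 data set's own, at B3LYP-D3/TZVP; the set assigned the saddle point to this reaction with a trained classifier and reports no path followed from it at a DFT level; bond orders and charges are ours, at B3LYP-D3(BJ)/def2-SVP on the data set's geometries. How high is the climb? The calculation gives a barrier of 68.0 kcal/mol in electronic energy at B3LYP-D3/TZVP in the gas phase (above the reactant as the data set optimised it on its own). Where does the product stand? The calculation gives a reaction energy of 25.9 kcal/mol in electronic energy at B3LYP-D3/TZVP in the gas phase (between the molecules of the two sides, each as the data set optimised it on its own). For the way back it gives a reverse barrier of 42.1 kcal/mol in electronic energy at B3LYP-D3/TZVP in the gas phase (above the product as the data set optimised it on its own).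

Now take the guesses one at a time. On the forming bond: the blind forecast of 1.24 Å for C8-H6 at the transition state came out 0.03 Å too short, which counts as a hit. On the breaking bond: the forecast of 1.48 Å for C6-H6 came out 0.09 Å too long, which counts as a hit. On the look of the saddle point: the blind forecast that the transition state would be late does not hold: this is a central transition state. On the height of the climb: the blind forecast of 58.0 kcal/mol for the barrier in electronic energy at B3LYP-D3/TZVP in the gas phase (above the reactant as the data set optimised it on its own) came out 10.0 kcal/mol too low.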